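In `N=[C:1]=[N:3][CH2:7]O>>[H]/N=[CH:1]\[N:3]=[CH:7]\O`, a hydroxyl group and the hydrogen H7 sit on C7, and C7 is bonded to N3 of a carbodiimide unit. The steps of its class are taken from two public data sets and computed anew: those in which the same pattern of bonds between the same elements forms, breaks and changes in order. The reactant `N=[C:1]=[N:3][CH2:7]O` is a neutral open chain of five heavy atoms: a terminal nitrogen carrying one hydrogen, C1, N3, C7 and the hydroxyl oxygen. C1 is the central carbon of the carbodiimide unit; it bears no hydrogen and holds two double bonds, one to the terminal nitrogen and one to N3. N3 also bears no hydrogen and joins C1 to C7. The hydroxymethyl group on N3 has C7 as its carbon, with four single bonds: to N3, to the hydroxyl oxygen, to H7 and to one further hydrogen. One molecule takes part, and H7 passes from C7 to C1, two atoms that both stand on N3. C1-H7 forms and C7-H7 breaks. C7-N3 rises to a double bond, and N3-C1 drops to a single bond. At the saddle point the reacting atoms C1, N3, C7 and H7 form a ring of four atoms. The double bond between C1 and the terminal nitrogen stays as drawn, and so does the carbon-oxygen bond. New in the product `[H]/N=[CH:1]\[N:3]=[CH:7]\O` are the bond from C1 to H7 and the double bond between N3 and C7: C1 now bears a hydrogen, and C7 bears one hydrogen and the hydroxyl group. Geometries from B3LYP-D3(BJ)/def2-SVP; on them electronic energies in the gas phase, barriers from the minimum at the reactant end of the path. Between B3LYP/def2-SVP and B3LYP-D3(BJ)/def2-SVP this step's barrier moves by -0.5 kcal/mol: from 64.0 kcal/mol to 63.5 kcal/mol. Among the 44 steps of its class computed alike the median move is -0.2 kcal/mol; between -0.9 kcal/mol and 0.0 kcal/mol lie eight of ten: this step lies inside that span. A small median move, -0.2 kcal/mol: what counts on a next step of this class computed alike is the allowance, 0.7 kcal/mol around the barrier at B3LYP/def2-SVP with the median added: it held in eight of ten or more of these steps. For this step the sum is 63.8 kcal/mol and the barrier at B3LYP-D3(BJ)/def2-SVP 63.5 kcal/mol: 0.3 kcal/mol apart, within the allowance; with nothing added the two barriers lie 0.5 kcal/mol apart; this step is itself among the 44 steps counted.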